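Drawn as `N#Cc1ccc([C@@H:9]2[CH2:7][C:5](=O)[O:6]2)cc1>>N#Cc1ccc([CH:9]=[CH2:7])cc1.O=[C:5]=[O:6]`, the reactant carries its one ring substituent on C9: a benzene ring that bears a cyano group at the position para to C9. C9 also holds one hydrogen and is the one stereocentre of the molecule. As drawn, from left to right, this step is a loss of carbon dioxide from a beta-lactone ([2+2] cycloreversion to an alkene).

Next to C9 stands C7, a methylene carbon with two hydrogens and no other group. C5 is the carbonyl carbon of the lactone, and its exocyclic oxygen, joined by a double bond, carries no label. O6 is the ring oxygen and links C5 to C9. Read round the ring, the atoms run C9, C7, C5, O6 and back to C9, so the ring has four members. The cyano group stands on the benzene ring, away from this ring, and all three species are neutral as drawn.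

Two bonds of the ring break, C7-C5 and C9-O6. These two share no atom, so the ring comes apart into two fragments, one holding C9 and C7, the other holding C5 and O6. The two remaining ring bonds stay in place: C7-C9 rises to a double bond, and O6-C5 rises to a double bond. The benzene ring and its cyano group are drawn alike on both sides, and every hydrogen stays on its carbon. In the new alkene, C9 bears the benzene ring and one hydrogen and is a stereocentre no longer, while C7 bears two hydrogens. C5 now holds double bonds to both of its oxygens, as the carbon of carbon dioxide.

Gas phase, electronic energies, barriers from the reactant at its lowest located minimum; the geometries come from B3LYP-D3(BJ)/def2-SVP. At B3LYP/def2-SVP this step's barrier is 34.7 kcal/mol, at B3LYP-D3(BJ)/def2-SVP 34.0 kcal/mol: a move by -0.7 kcal/mol. The 167 steps of its class computed alike show -0.8 kcal/mol in the median for that change, eight of ten between -1.3 kcal/mol and -0.5 kcal/mol: this step lies inside that span. The barrier at B3LYP/def2-SVP with the class's median added came within 0.5 kcal/mol of the barrier at B3LYP-D3(BJ)/def2-SVP in eight of ten or more of these steps: allow for as much on a next step of the class. For this step the sum is 33.9 kcal/mol and the barrier at B3LYP-D3(BJ)/def2-SVP 34.0 kcal/mol: 0.1 kcal/mol apart, within the allowance; with nothing added the two barriers lie 0.7 kcal/mol apart; this step is itself among the 167 steps counted.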